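How high is the barrier when one aromatic ring turns past its neighbour, and how do the barriers of these molecules rank? The energies and geometries are those of a neural network potential, OrbMol v2. The answer starts from the drawings, reading outward from the atoms at each axis. The first drawing, molecule A, `c1c(/C=C/c2cccc(C(O)=O)c2)c(cc(OC[c:1]2[c:3]([n:6]nn2C(C)C)-[c:2]2[c:7]([Cl:5])ccc[c:4]2Cl)c1)Cl`, has C2-C3 joining a phenyl ring to a triazole ring, with an isopropyl group on the ring nitrogen bonded to C1. From C1 an ether chain runs out to a chlorinated benzene ring, and an alkene links that ring to a benzoic acid. Next to the axis of molecule A, C7 bears a chlorine, C4 bears a chlorine, C1 bears a methylene carbon and N6 is bare. Molecule B, `Cl[c:10]1[c:11](-[n:13]2[c:14](c(C(OCCOCC)=O)c(C(C)C)[n:8]2)[NH2:9])[cH:15]cc(c1)Cl`, carries its phenyl ring on N13 of a pyrazole ring. An isopropyl group sits on the carbon beside N8, an ethoxyethyl ester sits on the next ring carbon, and a further chlorine lies opposite C11. Of the four atoms beside the axis of molecule B, C14 bears an amino group, N8 is bare, C10 bears a chlorine and C15 bears a hydrogen. Molecule C, `c1c(c[c:22]([Cl:19])[c:21](-[n:20]2[c:17](cc([n:16]2)SC)[NH2:23])[c:18]1Cl)C(F)(F)F`, also holds a pyrazole ring, here with N20-C21 as the axis. A methylthio group sits on the carbon beside N16, and a trifluoromethyl group lies opposite C21 on the phenyl ring. Of the four atoms beside the axis of molecule C, C18 bears a chlorine, C22 bears a chlorine, C17 bears an amino group and N16 is bare. Each shows a biaryl-type turn through the plane. Each passage therefore has its own pair of encounters at the axis. Going through the plane brings C7 of molecule A past N6 and C4 past C1. Going through the plane brings C14 of molecule B past C15 and N8 past C10. In the flat form of molecule C C17 lines up with C22, and N16 with C18. The potential was built to copy ωB97M-V with def2-TZVPD. Each profile runs from a starting form over a saddle point to a final form, and both ends share one drawing. Barriers count from the first minimum, in gas-phase electronic energy. The profiles give a climb of 23.3 kcal/mol to the saddle point for molecule A and a climb of 12.3 kcal/mol to the saddle point for molecule B. The last profile gives a barrier of 28.6 kcal/mol for molecule C. One starting conformer of each molecule was followed. The angles trace the passage in each case. The angle between the two ring planes of molecule A goes from about 65° in the starting form to 8° at the top of the barrier and to about 65° in the final form. The twist about N13-C11 of molecule B goes from about 85° in the starting form to 8° at the top of the barrier and to about 75° in the final form. The twist of one ring against the other of molecule C moves from about 75° through 8° at the top of the barrier to about 75°. One saddle point was computed per molecule, and more may exist. Each saddle point also carries one telling interatomic distance. At the top of the barrier, where C7 of molecule A meets N6, Cl5···N6 is down to 2.74 Å. Where C14 of molecule B passes C15, the nearest approach is H9···H15 at 1.83 Å. At the top of the barrier, where C17 of molecule C meets C22, H23···Cl19 is down to 2.24 Å. The end points complete the account of each profile. The end minus the start of molecule A is 0.1 kcal/mol, too little to call one the lower. The end of molecule B lies at 0.1 kcal/mol against the start, which counts as level. End minus start of molecule C is 0.0 kcal/mol, too little to call one the lower. These molecules differ in more than the groups beside the axis. Set side by side, the barriers answer the opening question. From the lowest barrier to the highest the order is molecule B, molecule A, molecule C.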